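Student: When people quote "the barrier" for this step, which number do they mean, and where is it counted from?

Tutor: Begin with the drawing: `C/[CH:5]=[CH:2]/[CH:1]=[CH2:6].CC(C)OC[CH:7]=[O:4]>>CC(C)OC[C@@H:7]1[C@H:5](C)[CH:2]=[CH:1][CH2:6][O:4]1`. C5 carries a methyl group, and C6 is the methylene end of the same chain. The inner carbons C2 and C1 carry hydrogen alone. In the other molecule, C7 is the aldehyde carbon and O4 its oxygen, and next to C7 stands a methylene group that bears an isopropoxy group. As drawn, from left to right, this step is a hetero-Diels-Alder reaction of a diene with a heterodienophile. C5-C7 forms and C6-O4 forms. C5-C2 drops to a single bond, C1-C6 drops to a single bond, C2-C1 rises to a double bond and C7-O4 drops to a single bond. The product has a ring of six atoms, one of them oxygen. The transition state is endo, and its reacting atoms form a ring of six atoms.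

So three questions lie open. How high is the saddle point? From which starting point do we count? What happens to the number when the level of theory or the medium changes?

For this step, energies are given in electronic energy at ωB97M-V/def2-TZVP//B3LYP-D3(BJ)/def2-SVP in the gas phase and a barrier is counted from the separated molecules, unless something else is named. On that convention the calculation gives a barrier that comes to 25.3 kcal/mol above the separated molecules, in electronic energy at ωB97M-V/def2-TZVP//B3LYP-D3(BJ)/def2-SVP in the gas phase.

Now the starting point. The two partners also form a complex, a minimum at the reactant end of the path, and that minimum is a zero of its own. The same saddle point then carries a barrier that comes to 28.0 kcal/mol above the complex of the two partners, in electronic energy at ωB97M-V/def2-TZVP//B3LYP-D3(BJ)/def2-SVP in the gas phase. How far apart do the two zeros lie on the cheaper level that produced the geometries? Counted from the complex of the two partners the barrier in electronic energy at B3LYP-D3(BJ)/def2-SVP in the gas phase is 4.7 kcal/mol higher than counted from the separated molecules. One caution: in a basis of this size each partner borrows the other's basis functions once the two are close, which lowers the complex and the transition state by a few kcal/mol against the separated molecules (basis-set superposition).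

Next, hold the geometries still and change the level of theory alone. Keeping the structures of the saddle point and of the minima on both sides as B3LYP-D3(BJ)/def2-SVP gave them, the barrier in electronic energy above the separated molecules in the gas phase is 19.4 kcal/mol at B3LYP-D3(BJ)/def2-SVP, 27.6 kcal/mol at B3LYP/6-31G(d), 25.3 kcal/mol at M06-2X/def2-TZVP, 26.9 kcal/mol at ωB97X-D/def2-TZVP and 25.3 kcal/mol at ωB97M-V/def2-TZVP. Each of these values can also be read as a shift. With B3LYP-D3(BJ)/def2-SVP as the reference, B3LYP/6-31G(d)//B3LYP-D3(BJ)/def2-SVP gives a barrier, counted from the separated molecules, that is 8.2 kcal/mol higher, in electronic energy in the gas phase. Likewise, with B3LYP-D3(BJ)/def2-SVP as the reference, M06-2X/def2-TZVP//B3LYP-D3(BJ)/def2-SVP gives a barrier, counted from the separated molecules, that is 5.9 kcal/mol higher, in electronic energy in the gas phase. And with B3LYP-D3(BJ)/def2-SVP as the reference, ωB97X-D/def2-TZVP//B3LYP-D3(BJ)/def2-SVP gives a barrier, counted from the separated molecules, that is 7.5 kcal/mol higher, in electronic energy in the gas phase.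

Last comes the medium, with four continuum treatments to go through. The barrier, counted from the separated molecules, rises by 1.1 kcal/mol on the way from the gas phase into a conductor-like polarizable continuum model of acetonitrile, at B3LYP-D3(BJ)/def2-SVP, in electronic energy. Then, the barrier, counted from the separated molecules, rises by 1.5 kcal/mol on the way from the gas phase into the SMD (solvation model based on density) continuum model of acetonitrile, at B3LYP-D3(BJ)/def2-SVP, in electronic energy. In the third treatment, the barrier, counted from the separated molecules, moves by 0.7 kcal/mol on the way from the gas phase into a conductor-like polarizable continuum model of toluene, at B3LYP-D3(BJ)/def2-SVP, in electronic energy: the two values count as about the same. In the fourth, the barrier, counted from the separated molecules, rises by 1.3 kcal/mol on the way from the gas phase into the SMD (solvation model based on density) continuum model of toluene, at B3LYP-D3(BJ)/def2-SVP, in electronic energy.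

Where does the step lead, once the ring has closed? The step has a -18.7 kcal/mol reaction energy between the minima at the two ends of the path, in electronic energy at B3LYP-D3(BJ)/def2-SVP in the gas phase. It also has a -21.1 kcal/mol reaction energy between the minima at the two ends of the path, in electronic energy at ωB97M-V/def2-TZVP//B3LYP-D3(BJ)/def2-SVP in the gas phase.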